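Both paths start from the same two molecules, `[CH:6]#[N+:5][NH-:8]` and `C/[CH:3]=[CH:4]/C#N`. The three-atom partner runs C6, N5, N8, with a formal positive charge on N5 and a formal negative charge on N8. In the alkene, C3 carries the methyl group and C4 carries the cyano group. In both paths two new bonds close a ring, one from C6 and one from N8, and the reacting atoms form a ring of five at the transition state. In both, the triple bond C6-N5 is drawn as a double bond in the product, and the alkene double bond is drawn as a single bond.

Where is the fork? It lies in which end of the alkene meets which end of the three-atom partner. On the cyano-bearing carbon at carbon path, C6-C4 forms and N8-C3 forms, which gives `C[C@@H:3]1[NH:8][N:5]=[CH:6][C@H:4]1C#N`. On the cyano-bearing carbon at nitrogen path, C6-C3 forms and N8-C4 forms, which gives `C[C@@H:3]1[CH:6]=[N:5][NH:8][C@H:4]1C#N`. Three things are open. How long are the new bonds at each saddle point? How high is each barrier? Do the products differ in energy?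

Geometry comes before energy. The optimised saddle point of the one orientation has C6-C4 at 2.35 Å and N8-C3 at 2.26 Å at the transition state of the cyano-bearing carbon at carbon path. That of the other orientation has C6-C3 at 2.21 Å and N8-C4 at 2.48 Å at the transition state of the cyano-bearing carbon at nitrogen path.

How far have the bonds come? A word on the measures: the charges are IAO charges and the bond orders are of Wiberg's kind, in the IAO basis, at B3LYP-D3(BJ)/def2-SVP. On the progress of the two new bonds, N8-C3 and C6-C4 are about equally far along at the transition state of the cyano-bearing carbon at carbon path. As to where the saddle points lie along the way, the transition state is early in both paths.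

Do the charges tell the two saddle points apart? On the three-atom partner, the two paths are about the same in the charge on C6 and the charge on N8, all at the transition state. On the alkene carbons, the calculation finds C4 with a charge of -0.22 e at the transition state of the cyano-bearing carbon at carbon path and C3 with a charge of -0.07 e. The other saddle point shows C4 with a charge of -0.21 e at the transition state of the cyano-bearing carbon at nitrogen path and C3 with a charge of -0.09 e.

Now the energies, with their convention: unless something else is named, an energy here is an electronic energy at ωB97M-V/def2-TZVP on geometries from B3LYP-D3(BJ)/def2-SVP in the gas phase, and a barrier is counted from the separated molecules. From the common zero, the barrier in electronic energy above the separated molecules at ωB97M-V/def2-TZVP//B3LYP-D3(BJ)/def2-SVP in the gas phase on the cyano-bearing carbon at nitrogen path, 6.1 kcal/mol, and that on the cyano-bearing carbon at carbon path, 6.6 kcal/mol, are about the same. For the gap itself, the barrier in electronic energy above the separated molecules at ωB97M-V/def2-TZVP//B3LYP-D3(BJ)/def2-SVP in the gas phase of the cyano-bearing carbon at carbon path and that of the cyano-bearing carbon at nitrogen path lie 0.5 kcal/mol apart, which counts as about the same.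

What is the verdict on the fork? In the calculation, the cyano-bearing carbon at nitrogen path and the cyano-bearing carbon at carbon path lie too close to name a winner.

What of the two products? For the rings that result, the reaction energy in electronic energy between the separate, relaxed molecules of the two sides at ωB97M-V/def2-TZVP//B3LYP-D3(BJ)/def2-SVP in the gas phase on the cyano-bearing carbon at carbon path, -64.8 kcal/mol, is lower than that on the cyano-bearing carbon at nitrogen path, -63.2 kcal/mol.

How do the barriers look at the level of the geometries? There, the barrier in electronic energy above the separated molecules at B3LYP-D3(BJ)/def2-SVP in the gas phase on the cyano-bearing carbon at carbon path, 3.6 kcal/mol, is higher than that on the cyano-bearing carbon at nitrogen path, 2.4 kcal/mol.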